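The forecaster judged the ring that carries the ether oxygen to be the crux of what it saw. I write the step down before anything else: `c1cc(-[c:6]2[cH:7]cc[c:10]([O:2][CH2:9][CH:1]=[CH2:5])[cH:3]2)ccn1>>C1=C[CH:7]=[C:6](c2ccncc2)[C@H:3]([CH2:5][CH:1]=[CH2:9])[C:10]1=[O:2]`.

As drawn, from left to right, this step is a Claisen-type [3,3]-sigmatropic rearrangement of an allyl vinyl or allyl aryl ether, sulfide or amine.

I read the labels. O2 joins ring carbon C10 to the methylene carbon C9. C9 carries C1, and C1 is double-bonded to the end carbon C5. C3 is the ring carbon between C10 and C6, and C6 bears the pyridyl group. Now the bonds. C3-C5 forms and O2-C9 breaks. C10-O2 rises to a double bond, C9-C1 rises to a double bond, and C1-C5 drops to a single bond. The product is a six-membered ring ketone with an allyl chain on C3. At the transition state, C3, C10, O2, C9, C1 and C5 make up a ring of six atoms. I commit to that reading.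

Now the forecaster's road. The forecaster reasoned that the ring must give up its benzene character in this step. It expected that loss to raise the barrier above that of an allyl vinyl ether. The forecaster reasoned that the pyridyl group at C6 should neither strongly help nor strongly hinder bond formation at C3. The forecaster pictured the six atoms in a boat. It expected eclipsing and poorer overlap there than in a chair, and that cost should push the barrier up further. The forecaster assumed a product less stable than the ether. It concluded that the transition state should be central. The forecaster expected O2-C9 to be stretched and C3-C5 to stay long. It thought the boat would make both distances a little longer than the chair.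

That is the forecast. I turn to the calculation and take the height.

The setting, unless another is named: electronic energy with zero-point energy, ωB97X-D/def2-TZVP//B3LYP-D3(BJ)/def2-SVP, the gas phase, with a barrier measured from the reactant at its lowest located minimum.

In the calculation, with the saddle point and the minima on both sides kept as optimised at B3LYP-D3(BJ)/def2-SVP, the barrier in electronic energy with zero-point energy above the reactant at its lowest located minimum in the gas phase comes to 35.5 kcal/mol at B3LYP-D3(BJ)/def2-SVP, 37.8 kcal/mol at B3LYP/6-31G(d), 34.0 kcal/mol at B3LYP-D3(BJ)/6-31G(d), 33.3 kcal/mol at B3LYP-D3(BJ)/def2-TZVP and 42.4 kcal/mol at ωB97X-D/def2-TZVP.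

The blind forecast of 35.0 kcal/mol for the barrier in electronic energy with zero-point energy above the reactant at its lowest located minimum at ωB97X-D/def2-TZVP//B3LYP-D3(BJ)/def2-SVP in the gas phase lies 7.4 kcal/mol under the calculated value.

I look across to the other side of the step. The product sits at a 7.4 kcal/mol reaction energy at ωB97X-D/def2-TZVP//B3LYP-D3(BJ)/def2-SVP in the gas phase, in electronic energy with zero-point energy, between the reactant and the product, each at its lowest located minimum.

A medium is my next question. Going from the gas phase to a conductor-like polarizable continuum model of toluene at B3LYP-D3(BJ)/def2-SVP, in electronic energy, lowers the barrier, counted from the reactant at its lowest located minimum, by 1.1 kcal/mol. Going from the gas phase to a conductor-like polarizable continuum model of acetonitrile at B3LYP-D3(BJ)/def2-SVP, in electronic energy, lowers the barrier, counted from the reactant at its lowest located minimum, by 2.1 kcal/mol.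

Back to the geometry. I start with the bond that breaks. The optimised path runs from O2-C9 measuring 1.42 Å at the reactant end of the path to O2-C9 measuring 2.19 Å at the transition state.

The forecast of 2.10 Å for O2-C9 is 0.09 Å shorter than the calculated value and counts as a hit.

Then the new bond. The path closes with C3-C5 measuring 1.57 Å at the product end of the path, and it passes through C3-C5 measuring 2.26 Å at the transition state on the way.

The forecast of 2.30 Å for C3-C5 is 0.04 Å longer than the calculated value and counts as a hit.

Lengths alone leave one thing open: how far along is this saddle point? I need a measure for that.

Charges are IAO charges and bond orders are Wiberg bond orders in the IAO basis, at B3LYP-D3(BJ)/def2-SVP.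

I take the two main bonds. The saddle point has an O2-C9 bond order of 0.26 at the transition state and a C3-C5 bond order of 0.35. Next come the other bonds of the six-atom ring, with a C10-O2 bond order of 1.46, a C9-C1 bond order of 1.53 and a C1-C5 bond order of 1.43.

I check the oxygen as well. The calculation has O2 with a charge of -0.33 e at the reactant end of the path and O2 with a charge of -0.46 e at the transition state. Its old partner shows C9 with a charge of -0.04 e at the reactant end of the path and C9 with a charge of -0.16 e at the transition state.

Now the progress of each bond. O2-C9 stands at 73% of its change in bond order. C3-C5 stands at 37% of its change in bond order. The two forming and breaking bonds have made 55% of their change in bond order on average.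

The blind forecast that the transition state would be central holds: this is a central transition state.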